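How do I read this alkyne and this boron compound from their structures, and what barrier belongs to the step between them?

Start with the groups on the reacting atoms, which the drawing gives directly: `CC[C:8]#[C:4]CC.Cl[B:9](Cl)[Cl:7]>>CC/[C:8](=[C:4](\CC)[Cl:7])[B:9](Cl)Cl`. The alkyne `CC[C:8]#[C:4]CC` carries one ethyl group on each end of its triple bond: C8 bears one and C4 bears the other, and neither carbon bears anything else beyond its partner in that bond. The boron compound `Cl[B:9](Cl)[Cl:7]` is neutral as drawn, and B9 bears three chlorine atoms, one of them labelled Cl7. The step drawn here, read from left to right, is a haloboration of an alkyne, boron and the halogen adding to one side over four centres.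

Two bonds form in this step, and one breaks. The new bond C8-B9 joins one end of the alkyne to boron, and the new bond C4-Cl7 joins the other end to a chlorine atom. The bond B9-Cl7 breaks. The product `CC/[C:4]([Cl:7])=[C:8](\CC)[B:9](Cl)Cl` has a double bond at C8-C4 where the alkyne had a triple bond; C8 now bears its ethyl group and B9 with two chlorine atoms, and C4 bears its ethyl group and Cl7.

In this class two molecules meet at the saddle point; level, geometries and harmonic frequencies: B3LYP-D3(BJ)/def2-SVP; ideal gases, 298.15 K, 1 atm each; barriers count from the separated molecules. To the electronic barrier are added the changes in zero-point energy and thermal enthalpy and the entropy term, which is minus the temperature times the change in entropy. For this step the calculation gives 4.7 kcal/mol in electronic energy and 18.6 kcal/mol in free energy: its correction is +13.9 kcal/mol. At the saddle point the two partners travel and tumble as one body; the free motion that is lost shows in the entropy term, +13.9 kcal/mol by itself. Counted over 59 of the class's steps, the correction has a median of +12.3 kcal/mol; the middle four fifths reach from +10.4 kcal/mol to +13.9 kcal/mol; the step told here lies at the upper end of that range. An estimate for a further step of the class: its electronic barrier and 12.3 kcal/mol on top, give or take 1.9 kcal/mol; at least four counted steps in five bear that out. The rule's answer for this step is 17.0 kcal/mol, the calculated barrier 18.6 kcal/mol; they part by 1.6 kcal/mol: inside the margin.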